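The forecaster had the drawn structures, the list of bonds that change, the level and the medium to go on, and it saw no number from the calculation. The step as drawn is `CO/[CH:4]=[CH:6]/[CH:11]=[CH:10]\[CH:3]=[C:8](\F)[CH3:2]>>CO[CH2:4]/[CH:6]=[CH:11]\[CH:10]=[CH:3]/[C:8](F)=[CH2:2]`. Read from the left, the reactant is a six-carbon chain with three double bonds in a row: C4-C6, C10-C11 and C3-C8. A methoxy group sits on C4 at one end of that chain. C8 at the other end carries a fluorine and the methyl carbon C2, and C2 holds H2. On the right, the former H2 sits on C4, which now bears the methoxy group as a saturated carbon, and C2 has become a methylene end. So H2-C4 forms and H2-C2 breaks. C2-C8, C3-C10 and C11-C6 each rise to a double bond, while C8-C3, C10-C11 and C6-C4 each drop to a single bond.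

As drawn, from left to right, this step is a [1,7]-sigmatropic hydrogen shift.

The forecaster reasoned that H2 should travel from one face of the chain to the other along a helical path. It reasoned that the long chain would allow this twist easily, and that it would keep the barrier down. The methoxy group on C4 should feed some electron density into the chain and help H2 arrive. The fluorine on C8 was thought to pull on the methyl hydrogens and ease the loss of H2 a little. The forecaster reasoned that these two groups would change the barrier only mildly. The forecaster expected the step to run slightly uphill because the methoxy group would end on a saturated carbon. That difference should pull the transition state toward the product only mildly. The forecaster concluded that both partial bonds to H2 should be of about the same length, with the bond to C2 a little longer than the bond to C4. It concluded that the transition state should stand at the centre of the path.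

Now to the energies. Energies are given in electronic energy at B3LYP-D3(BJ)/def2-SVP in the gas phase, unless something else is named, and a barrier is counted from the reactant at its lowest located minimum. The climb from the reactant to the saddle point comes out as a 29.7 kcal/mol barrier in electronic energy above the reactant at its lowest located minimum at B3LYP-D3(BJ)/def2-SVP in the gas phase. The blind forecast of 25.0 kcal/mol for the barrier in electronic energy above the reactant at its lowest located minimum at B3LYP-D3(BJ)/def2-SVP in the gas phase was 4.7 kcal/mol too low. For the step as a whole, the calculation has an 11.1 kcal/mol reaction energy in electronic energy between the separate, relaxed molecules of the two sides at B3LYP-D3(BJ)/def2-SVP in the gas phase.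

Next comes the migrating hydrogen itself. The calculation starts it on C2 with an H2-C2 distance of 1.11 Å at the reactant end of the path. The optimised saddle point has an H2-C2 distance of 1.42 Å at the transition state. The forecast of 1.44 Å for H2-C2 was 0.02 Å too long, which counts as a hit. The carbon receiving the hydrogen shows an H2-C4 distance of 1.35 Å. The forecast of 1.38 Å for H2-C4 was 0.03 Å too long, which counts as a hit. H2-C4 at the transition state, 1.35 Å, is shorter than H2-C2, 1.42 Å. The path closes with an H2-C4 distance of 1.12 Å at the product end of the path.

The chain comes next, and with it the bond orders. Bond orders are Wiberg bond orders in the IAO basis and charges are IAO charges. The hydrogen is shared between its two carbons, with a bond order of 0.48 for H2-C4 at the transition state and a bond order of 0.41 for H2-C2. Along the chain, the saddle point has a bond order of 1.37 for C2-C8, a bond order of 1.45 for C3-C10 and a bond order of 1.50 for C11-C6. The same chain also has a bond order of 1.37 for C8-C3, a bond order of 1.38 for C10-C11 and a bond order of 1.28 for C6-C4.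

That leaves the question of where on the path the saddle point stands. H2-C4 has made 53% of its change in bond order, and H2-C2 has made 57% of its change in bond order. H2-C2 and H2-C4 are about equally far along at the transition state. On average the two forming and breaking bonds stand at 55% of their change in bond order at the transition state. The blind forecast that the transition state would be central holds: the saddle point is central.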